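`CS(=O)(=O)[C:4]([CH:2]=[CH2:5])=[CH2:9].C/[CH:7]=[CH:6]\[N+](=O)[O-]`

The methylsulfonyl group sits on C4, the carbon that stands between the methylene end C9 and C2, and C2 in turn carries the methylene end C5. In the second molecule a nitro group sits on C6 and a methyl group on C7, the two carbons of its double bond. The reaction as drawn is `CS(=O)(=O)[C:4]([CH:2]=[CH2:5])=[CH2:9].C/[CH:7]=[CH:6]\[N+](=O)[O-]>>CS(=O)(=O)[C:4]1=[CH:2][CH2:5][C@@H:6]([N+](=O)[O-])[C@@H:7](C)[CH2:9]1`. The step drawn here, read from left to right, is a Diels-Alder reaction. The new bond C5-C6 reaches the carbon with the nitro group, and the new bond C9-C7 reaches the carbon with the methyl group. These two bonds close a six-membered ring. In that ring C2-C4 rises to a double bond, while C5-C2 drops to a single bond, C4-C9 drops to a single bond, and C6-C7 drops to a single bond. At the transition state the reacting atoms form a ring of six atoms, and its shape is exo.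

How high is this saddle point, and what number does the same saddle point take in each kind of energy? Unless something else is named, barriers are counted from the separated molecules and given in electronic energy, in the gas phase, at ωB97M-V/def2-TZVP//B3LYP-D3(BJ)/def2-SVP. The calculation finds a barrier that comes to 16.3 kcal/mol in electronic energy above the separated molecules at ωB97M-V/def2-TZVP//B3LYP-D3(BJ)/def2-SVP in the gas phase. The next kind of energy brings a barrier that comes to 18.0 kcal/mol in electronic energy with zero-point energy above the separated molecules at ωB97M-V/def2-TZVP//B3LYP-D3(BJ)/def2-SVP in the gas phase. Stated as a shift, the barrier, counted from the separated molecules, rises by 1.7 kcal/mol when electronic energy with zero-point energy takes the place of electronic energy at B3LYP-D3(BJ)/def2-SVP in the gas phase. The enthalpy counterpart is a barrier that comes to 17.4 kcal/mol in enthalpy above the separated molecules at ωB97M-V/def2-TZVP//B3LYP-D3(BJ)/def2-SVP in the gas phase.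

What becomes of the number once free energy is the measure? The harmonic treatment yields a barrier that comes to 31.2 kcal/mol in free energy (harmonic, 1 atm) above the separated molecules at ωB97M-V/def2-TZVP//B3LYP-D3(BJ)/def2-SVP in the gas phase. As a shift, the barrier, counted from the separated molecules, rises by 14.9 kcal/mol when free energy (harmonic, 1 atm) takes the place of electronic energy at B3LYP-D3(BJ)/def2-SVP in the gas phase. Handling the low modes after Grimme yields a barrier that comes to 32.1 kcal/mol in free energy (low modes after Grimme, 1 atm) above the separated molecules at ωB97M-V/def2-TZVP//B3LYP-D3(BJ)/def2-SVP in the gas phase. The standard state of a free energy for a dissolved species is the fixed reference concentration at which that species is counted. With that standard state, the harmonic treatment comes to a barrier that comes to 29.3 kcal/mol in free energy (harmonic, 1 M) above the separated molecules at ωB97M-V/def2-TZVP//B3LYP-D3(BJ)/def2-SVP in the gas phase. The treatment after Grimme then stands at a barrier that comes to 30.2 kcal/mol in free energy (low modes after Grimme, 1 M) above the separated molecules at ωB97M-V/def2-TZVP//B3LYP-D3(BJ)/def2-SVP in the gas phase.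

Where does the step lead? The step has a reaction energy that comes to -41.5 kcal/mol in electronic energy between the minima at the two ends of the path at B3LYP-D3(BJ)/def2-SVP in the gas phase. The path shows a reaction energy that comes to -47.0 kcal/mol in electronic energy between the minima at the two ends of the path at ωB97M-V/def2-TZVP//B3LYP-D3(BJ)/def2-SVP in the gas phase.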